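`FC(F)(F)/[CH:2]=[CH:4]/[CH:6]=[CH2:8].CNC(=O)[CH:9]=[CH2:1]`

Six carbon atoms, C1, C2, C4, C6, C8 and C9, form the ring of reacting atoms at the saddle point, and every bond that changes lies in it. Four of these atoms belong to the diene `FC(F)(F)/[CH:2]=[CH:4]/[CH:6]=[CH2:8]`, which carries a trifluoromethyl group on C2 and ends in the methylene carbon C8. The other two belong to the alkene `CNC(=O)[CH:9]=[CH2:1]`, in which C9 bears the N-methylamide group and C1 is a methylene end. In the drawn structures C8-C9 forms and C2-C1 forms. C8-C6 drops to a single bond, C4-C2 drops to a single bond, and C9-C1 drops to a single bond, while C6-C4 rises to a double bond. The product `CNC(=O)[C@@H:9]1[CH2:8][CH:6]=[CH:4][C@@H:2](C(F)(F)F)[CH2:1]1` is a cyclohexene with the amide group on C9 and the trifluoromethyl group on C2, separated by the methylene carbon C1. The diene reacts in its s-cis form and the located transition state is the exo one.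

How high is the barrier of this step, and how does that number depend on the level at which the energy is evaluated? The convention comes before any energy: the level is B3LYP-D3(BJ)/def2-SVP in the gas phase and the energies are given in electronic energy, unless something else is named; a barrier is counted from the separated molecules. The saddle point and the minima on both sides were optimised at that level alone, and every other level enters as a single point on those structures.

The shifts are taken level by level. For the hybrid with the same basis set and dispersion term, set against B3LYP-D3(BJ)/def2-SVP, PBE0-D3(BJ)/def2-SVP//B3LYP-D3(BJ)/def2-SVP lowers the barrier, counted from the separated molecules, by 1.8 kcal/mol, both in electronic energy in the gas phase. For the Minnesota level, set against B3LYP-D3(BJ)/def2-SVP, M06-2X/6-31G(d)//B3LYP-D3(BJ)/def2-SVP raises the barrier, counted from the separated molecules, by 1.9 kcal/mol, both in electronic energy in the gas phase. For the range-separated pair, set against B3LYP-D3(BJ)/def2-SVP, ωB97X-D/def2-SVP//B3LYP-D3(BJ)/def2-SVP raises the barrier, counted from the separated molecules, by 3.9 kcal/mol, both in electronic energy in the gas phase. Finally, set against B3LYP-D3(BJ)/def2-SVP, ωB97M-V/def2-TZVP//B3LYP-D3(BJ)/def2-SVP raises the barrier, counted from the separated molecules, by 7.0 kcal/mol, both in electronic energy in the gas phase.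

The barriers themselves come next in the same order. The geometry's own level yields a 10.0 kcal/mol barrier in electronic energy above the separated molecules at B3LYP-D3(BJ)/def2-SVP in the gas phase. The single point that comes next has an 8.2 kcal/mol barrier in electronic energy above the separated molecules at PBE0-D3(BJ)/def2-SVP//B3LYP-D3(BJ)/def2-SVP in the gas phase. Then comes an 11.9 kcal/mol barrier in electronic energy above the separated molecules at M06-2X/6-31G(d)//B3LYP-D3(BJ)/def2-SVP in the gas phase. The calculation then finds a 13.8 kcal/mol barrier in electronic energy above the separated molecules at ωB97X-D/def2-SVP//B3LYP-D3(BJ)/def2-SVP in the gas phase. The remaining entry is a 17.0 kcal/mol barrier in electronic energy above the separated molecules at ωB97M-V/def2-TZVP//B3LYP-D3(BJ)/def2-SVP in the gas phase.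

What does the step release between reactants and product? The optimisation level has a -48.7 kcal/mol reaction energy in electronic energy between the separate, relaxed molecules of the two sides at B3LYP-D3(BJ)/def2-SVP in the gas phase. In the order used above, the computed values are a -59.0 kcal/mol reaction energy in electronic energy between the separate, relaxed molecules of the two sides at PBE0-D3(BJ)/def2-SVP//B3LYP-D3(BJ)/def2-SVP in the gas phase and a -54.3 kcal/mol reaction energy in electronic energy between the separate, relaxed molecules of the two sides at M06-2X/6-31G(d)//B3LYP-D3(BJ)/def2-SVP in the gas phase. The range-separated pair closes the series with a -56.7 kcal/mol reaction energy in electronic energy between the separate, relaxed molecules of the two sides at ωB97X-D/def2-SVP//B3LYP-D3(BJ)/def2-SVP in the gas phase and a -49.2 kcal/mol reaction energy in electronic energy between the separate, relaxed molecules of the two sides at ωB97M-V/def2-TZVP//B3LYP-D3(BJ)/def2-SVP in the gas phase.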